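The aryl azide `Fc1ccc([N:9]=[N+:2]=[N-:4])cc1` carries its fluorophenyl ring on N9, with N2 in the middle of the nitrogen chain and N4 bare at the free end. The alkyne `COC(=O)OC[C:5]#[CH:7]` also has two different ends: C5 bears the methylene arm that leads to the methyl carbonate, and C7 bears a hydrogen. The product of either pairing holds a five-membered ring of three nitrogens and two carbons.

Two pairings are open. One, drawn as `Fc1ccc([N:9]=[N+:2]=[N-:4])cc1.COC(=O)OC[C:5]#[CH:7]>>COC(=O)OC[c:5]1[n:9](-c2ccc(F)cc2)[n:2][n:4][cH:7]1`, forms N9-C5 and N4-C7. It gives `COC(=O)OC[c:5]1[cH:7][n:4][n:2][n:9]1-c1ccc(F)cc1`, with the carbonate arm on the ring carbon beside N9, and it goes by the name substituted carbon at substituted nitrogen. The other, drawn as `Fc1ccc([N:9]=[N+:2]=[N-:4])cc1.COC(=O)OC[C:5]#[CH:7]>>COC(=O)OC[c:5]1[n:4][n:2][n:9](-c2ccc(F)cc2)[cH:7]1`, forms N9-C7 and N4-C5. It gives `COC(=O)OC[c:5]1[cH:7][n:9](-c2ccc(F)cc2)[n:2][n:4]1`, with the unsubstituted ring carbon beside N9, and it goes by the name substituted carbon at terminal nitrogen.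

The forecaster reasoned that the carbonate arm and the fluorophenyl ring would have to twist away from each other on the substituted carbon at substituted nitrogen path. The other path was expected to set the aryl ring against the small hydrogen on C7. The forecaster argued that the carbonate oxygen would polarize the alkyne and leave C7 the more electron-poor carbon. The forecaster reasoned that N9 would be the nucleophilic end of the azide and that N4 would be its electrophilic end. The natural pairing should therefore be N9 with C7 and N4 with C5. The forecaster judged that both effects would be small and would push the same way. The forecaster expected that the substituted carbon at terminal nitrogen path would have the lower barrier, and that the gap would be small.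

Unless the sentence names something else, read every energy as electronic energy at ωB97M-V/def2-TZVP on geometries from B3LYP-D3(BJ)/def2-SVP in the gas phase and every barrier as measured from the separated molecules. The blind forecast that the substituted carbon at terminal nitrogen path would have the lower barrier does not hold: the barrier in electronic energy above the separated molecules at ωB97M-V/def2-TZVP//B3LYP-D3(BJ)/def2-SVP in the gas phase on the substituted carbon at substituted nitrogen path, 16.5 kcal/mol, is lower than that on the substituted carbon at terminal nitrogen path, 18.0 kcal/mol. On the size of the difference, the blind forecast of 1.5 kcal/mol for the gap by which the substituted carbon at terminal nitrogen path would lie below the other, both barriers taken in electronic energy above the separated molecules at ωB97M-V/def2-TZVP//B3LYP-D3(BJ)/def2-SVP in the gas phase, came out 3.0 kcal/mol too large. In the calculation, the barrier in electronic energy above the separated molecules at ωB97M-V/def2-TZVP//B3LYP-D3(BJ)/def2-SVP in the gas phase of the substituted carbon at substituted nitrogen path lies 1.5 kcal/mol below that of the substituted carbon at terminal nitrogen path, and the substituted carbon at substituted nitrogen path is favoured over the substituted carbon at terminal nitrogen path, of the paths computed.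

What do the two transition states look like? Bond orders are Wiberg bond orders in the IAO basis and charges are IAO charges, at B3LYP-D3(BJ)/def2-SVP. The transition state is early in both paths. The optimised structure for the pairing of N9 with C5 shows lengths of 2.23 Å for N9-C5 and 2.11 Å for N4-C7 at the transition state of the substituted carbon at substituted nitrogen path. Set side by side, N4-C7 at the transition state of the substituted carbon at substituted nitrogen path, 2.11 Å, is shorter than N9-C5, 2.23 Å. Measured as progress along the path, N4-C7 and N9-C5 are about equally far along at the transition state of the substituted carbon at substituted nitrogen path. The rival saddle point has lengths of 2.18 Å for N9-C7 and 2.18 Å for N4-C5 at the transition state of the substituted carbon at terminal nitrogen path, and N9-C7 and N4-C5 are about equally far along at the transition state of the substituted carbon at terminal nitrogen path.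

Turning to the charges, the charge on N4 at the transition state of the substituted carbon at terminal nitrogen path, -0.15 e, and that at the transition state of the substituted carbon at substituted nitrogen path, -0.14 e, are about the same. The two alkyne carbons of the structure with N9 at C5 carry a charge of -0.01 e on C5 at the transition state of the substituted carbon at substituted nitrogen path and a charge of -0.20 e on C7. In the rival structure they carry a charge of -0.05 e on C5 at the transition state of the substituted carbon at terminal nitrogen path and a charge of -0.18 e on C7.

Beyond the saddle points lie the two ring products. For these, the reaction energy in electronic energy between the separate, relaxed molecules of the two sides at ωB97M-V/def2-TZVP//B3LYP-D3(BJ)/def2-SVP in the gas phase on the substituted carbon at terminal nitrogen path, -76.1 kcal/mol, is lower than that on the substituted carbon at substituted nitrogen path, -75.0 kcal/mol. Returning to the same two saddle points, the barrier in electronic energy above the separated molecules at B3LYP-D3(BJ)/def2-SVP in the gas phase on the substituted carbon at terminal nitrogen path, 12.5 kcal/mol, is higher than that on the substituted carbon at substituted nitrogen path, 9.6 kcal/mol.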